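In `C[N:3]([N:5]=[O:2])[CH2:7][CH2:8]O` the amine nitrogen N3 carries three groups: a methyl group, the nitroso unit made of N5 and O2, and a two-carbon chain made of C7 and C8. C7 is bonded to N3, and C8 bears the hydroxyl group. In the product `C/[N+:3](=[N:5]/[O:2][CH2:8]O)[CH2-:7]` the chain has been cut. C8, still holding its hydroxyl group, now sits on the nitroso oxygen, and C7 stays on N3 as a methylene end with a formal negative charge next to a formally positive N3. Read off the drawings, C8-O2 forms and C7-C8 breaks, both in the same step; one bond forms and one bond breaks. The double bond drawn between N5 and O2 in the reactant appears in the product between N3 and N5, so a neutral molecule has become a species with separated formal charges.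

How high is the saddle point of such a carbon shift above the reactant minimum, and how does the number depend on the level named with it? As a convention, energies are given in electronic energy at B3LYP-D3(BJ)/def2-SVP in the gas phase, unless something else is named, and a barrier is counted from the minimum at the reactant end of the path. The saddle point and both minima were optimised at B3LYP-D3(BJ)/def2-SVP, and every other level is a single point on those structures. For the geometry's own level the result is a barrier of 64.2 kcal/mol in electronic energy above the minimum at the reactant end of the path at B3LYP-D3(BJ)/def2-SVP in the gas phase, and the charge-separated product comes with a 30.4 kcal/mol reaction energy in electronic energy between the minima at the two ends of the path at B3LYP-D3(BJ)/def2-SVP in the gas phase.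

What does each of the other levels give? The list begins with the level that shares the basis set of the optimisation: set against B3LYP-D3(BJ)/def2-SVP, B3LYP/def2-SVP//B3LYP-D3(BJ)/def2-SVP raises the barrier, counted from the minimum at the reactant end of the path, by 1.1 kcal/mol, both in electronic energy in the gas phase. The reaction energy there is a 28.9 kcal/mol reaction energy in electronic energy between the minima at the two ends of the path at B3LYP/def2-SVP//B3LYP-D3(BJ)/def2-SVP in the gas phase. Next come the two levels with the other basis set. For the former of them, set against B3LYP-D3(BJ)/def2-SVP, M06-2X/def2-TZVP//B3LYP-D3(BJ)/def2-SVP raises the barrier, counted from the minimum at the reactant end of the path, by 7.6 kcal/mol, both in electronic energy in the gas phase. The product minimum is then reached with a 28.6 kcal/mol reaction energy in electronic energy between the minima at the two ends of the path at M06-2X/def2-TZVP//B3LYP-D3(BJ)/def2-SVP in the gas phase. For the remaining level, set against B3LYP-D3(BJ)/def2-SVP, ωB97M-V/def2-TZVP//B3LYP-D3(BJ)/def2-SVP raises the barrier, counted from the minimum at the reactant end of the path, by 8.3 kcal/mol, both in electronic energy in the gas phase. Its value between the two minima is a 31.3 kcal/mol reaction energy in electronic energy between the minima at the two ends of the path at ωB97M-V/def2-TZVP//B3LYP-D3(BJ)/def2-SVP in the gas phase. Side by side, with the saddle point and the minima on both sides kept as optimised at B3LYP-D3(BJ)/def2-SVP, the barrier in electronic energy above the minimum at the reactant end of the path in the gas phase comes to 64.2 kcal/mol at B3LYP-D3(BJ)/def2-SVP, 65.3 kcal/mol at B3LYP/def2-SVP, 71.8 kcal/mol at M06-2X/def2-TZVP and 72.5 kcal/mol at ωB97M-V/def2-TZVP.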